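The bonds to be made and broken can be read from the labels of the drawn reaction: `O=[C:3]=[CH2:2].O=[C:7]=[CH:1]Cl>>O=[C:3]1[CH2:2][C:7](=O)[C@@H:1]1Cl`. As drawn, from left to right, this step is a [2+2] cycloaddition of two ketenes to a cyclobutane-1,3-dione.

Which bonds change? C2-C7 forms, and C3-C1 forms. C2-C3 drops to a single bond, and C1-C7 drops to a single bond. The atoms of each of these pairs stay joined.

What are the two molecules? One is ketene, `[CH2:2]=[C:3]=O`. Its central carbon, C3, carries two double bonds, one to oxygen and one to C2. C2 is a methylene end with two hydrogens. The other is chloroketene, `O=[C:7]=[CH:1]Cl`. Its central carbon, C7, also carries two double bonds, one to oxygen and one to C1. C1 bears one hydrogen and one chlorine.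

Which atoms pair up? The new bonds cross between the molecules. C2-C7 joins the methylene end of ketene to the central carbon of chloroketene. C3-C1 joins the central carbon of ketene to the chlorine-bearing end of chloroketene. Each new bond therefore links a central carbon to an end carbon, and the two central carbons stay unbonded to each other.

Where does the chlorine stand? It stays on C1, the one reacting carbon with a substituent other than hydrogen. Both carbon-oxygen double bonds remain as drawn.

What is new in the product, `O=[C:3]1[CH2:2][C:7](=O)[CH:1]1Cl`? It has a four-membered ring of carbon atoms, closed by C2-C7 and C3-C1. The two carbonyl carbons, C3 and C7, stand opposite each other across this ring, with C2 as its methylene group and C1 as its carbon bearing hydrogen and chlorine.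

Both barriers count from the separated molecules, at B3LYP-D3(BJ)/def2-SVP, with geometries and harmonic frequencies of that level, as ideal gases at 298.15 K and 1 atm each; in this class two molecules meet at the saddle point. The Gibbs free energy of activation is the electronic barrier plus the changes in zero-point energy and thermal enthalpy, plus the entropy term, which is minus the temperature times the change in entropy. This reaction's barrier: 10.2 kcal/mol in electronic energy, 24.5 kcal/mol in free energy; the correction is +14.3 kcal/mol. The entropy term alone comes to +12.9 kcal/mol: at the saddle point two molecules move as one unit, and free motion has turned into vibration. In the 99 reactions counted for this class the median correction is +13.8 kcal/mol, four in five from +12.9 kcal/mol to +14.7 kcal/mol; here it lies inside that range. A margin of 0.9 kcal/mol around the electronic barrier plus 13.8 kcal/mol took in at least four in five of these reactions: keep it for a further reaction. This reaction's own sum, 24.0 kcal/mol, misses the computed 24.5 kcal/mol by 0.5 kcal/mol: inside the margin.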